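Start with what the drawing shows. Here is the trifluoromethyl case: `FC(F)(F)/[CH:6]=[CH:3]/[CH:2]=[CH2:8].FC(F)[CH:7]=[O:5]>>FC(F)[C@@H:7]1[CH2:8][CH:2]=[CH:3][C@@H:6](C(F)(F)F)[O:5]1`. The diene is the chain C8, C2, C3, C6, with a bare methylene at C8 and the trifluoromethyl group on C6. The partner is difluoroacetaldehyde, `[O:5]=[CH:7]C(F)F`: its carbonyl carbon C7 carries the difluoromethyl group, and O5 is the carbonyl oxygen. C8-C7 forms at one end of the diene and C6-O5 forms at the other. The product, `FC(F)[C@@H:7]1[CH2:8][CH:2]=[CH:3][C@@H:6](C(F)(F)F)[O:5]1`, is a six-membered ring with one oxygen in it. In the same step C2-C3 rises to a double bond and C2-C8, C3-C6 and C7-O5 drop to single bonds.

The second member swaps one group: the diene becomes `[CH2:8]=[CH:2]/[CH:3]=[CH:6]/SC`, with a methylthio group on C6 and everything else as before. That puts the varied group on an atom that gains a bond.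

The forecaster reasoned that the difluoromethyl group made the aldehyde electron-poor, and that it wanted an electron-rich diene. The forecaster thought the sulfur lone pair would push charge toward C8, the end that should attack C7. The lone pair would also ease the positive charge expected at C6 as that carbon bonds to oxygen. The trifluoromethyl group should do the opposite and drain the diene. The forecaster judged this an electron-poor diene meeting an electron-poor aldehyde, a mismatched pair. The forecaster expected the methylthio member to have the lower barrier, and it guessed a figure for the gap.

Unless something else is named, barriers are counted from the separated molecules and given in electronic energy, in the gas phase, at ωB97M-V/def2-TZVP//B3LYP-D3(BJ)/def2-SVP. On the order of the two members, the blind forecast that the methylthio member would have the lower barrier holds: the barrier in electronic energy above the separated molecules at ωB97M-V/def2-TZVP//B3LYP-D3(BJ)/def2-SVP in the gas phase for the trifluoromethyl member, 22.2 kcal/mol, is higher than that for the methylthio member, 13.5 kcal/mol. Between the two members, the barrier in electronic energy above the separated molecules at ωB97M-V/def2-TZVP//B3LYP-D3(BJ)/def2-SVP in the gas phase of the trifluoromethyl member lies 8.7 kcal/mol above that of the methylthio member. The blind forecast of 7.0 kcal/mol for the gap by which the methylthio member would lie below the other, both barriers taken in electronic energy above the separated molecules at ωB97M-V/def2-TZVP//B3LYP-D3(BJ)/def2-SVP in the gas phase, came out 1.7 kcal/mol too small, which counts as a hit.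

Now to the transition states. The varied group stands on C6. The bond to ask about is C6-O5, which closes onto that carbon. C6-O5 at the transition state of the methylthio member, 2.25 Å, is longer than that bond at the transition state of the trifluoromethyl member, 2.05 Å. The other new bond is C8-C7, at the other end of the diene. C8-C7 at the transition state of the trifluoromethyl member, 2.07 Å, is longer than that bond at the transition state of the methylthio member, 1.97 Å.

For how far each bond has come, the bond orders are of Wiberg's kind, in the IAO basis, at B3LYP-D3(BJ)/def2-SVP. At the transition state of the methylthio member, C8-C7 is further along than C6-O5. The mean share of their change in bond order that the two forming bonds have made at the transition state of the methylthio member, 36%, and that at the transition state of the trifluoromethyl member, 39%, are about the same. How evenly the two bonds change is another question: the synchronicity at the transition state of the methylthio member, 0.61, is smaller than that at the transition state of the trifluoromethyl member, 0.86. The transition state is early in both members. At the end of the step stands the closed ring, and the reaction energy in electronic energy between the separate, relaxed molecules of the two sides at ωB97M-V/def2-TZVP//B3LYP-D3(BJ)/def2-SVP in the gas phase for the trifluoromethyl member, -34.2 kcal/mol, is higher than that for the methylthio member, -36.4 kcal/mol.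

Does the C8-C7 distance at the transition state go along with the barrier here?

In this pair the lower barrier in electronic energy above the separated molecules at ωB97M-V/def2-TZVP//B3LYP-D3(BJ)/def2-SVP in the gas phase goes with the shorter C8-C7 distance at the transition state.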